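State which bonds change in the step `C[C:6](F)=[C:7]=O.CC(C)[CH:9]=[O:4]>>CC(C)[C@@H:9]1[C@@:6](C)(F)[C:7](=O)[O:4]1` and how high its barrier is.

Two bonds have to be made, C6-C9 and C7-O4, and two double bonds have to give way to single bonds: C6-C7 drops to a single bond, and C9-O4 drops to a single bond. No atom leaves either partner, and neither partner bears a formal charge. One partner is the ketene `C[C:6](F)=[C:7]=O`. In it C6 bears a methyl group and a fluorine and is double-bonded to C7, and C7 is double-bonded to an unlabelled oxygen. The other partner is the aldehyde `CC(C)[CH:9]=[O:4]`. Its C9 bears a hydrogen and an isopropyl group and is double-bonded to O4.

The product is the four-membered lactone `CC(C)[C@@H:9]1[C@@:6](C)(F)[C:7](=O)[O:4]1`. Its ring runs from C9 to C6, on to C7, on to O4 and back to C9. Each partner brings two neighbouring atoms into this ring: C6 and C7 from the ketene, C9 and O4 from the aldehyde. The new bond C6-C9 joins the carbon bearing the methyl group and the fluorine to the aldehyde carbon, and the new bond C7-O4 joins the central ketene carbon to the aldehyde oxygen. C6 now holds four neighbours: the methyl carbon, the fluorine, C7 and C9. C9 likewise holds four: the hydrogen, the isopropyl carbon, C6 and O4. C7 keeps its double bond to the unlabelled oxygen and is the carbonyl carbon of the lactone; O4 is its third neighbour. O4 is the ring oxygen, bonded to C7 and C9. The product as drawn has stereocentres at C6 and C9, and neither partner has one.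

How high is the climb to the saddle point between these structures? Each number in a solvent rests on single points at the gas-phase geometries, in electronic energy at B3LYP-D3(BJ)/def2-SVP, and is set against the gas phase; the barrier is counted from the complex of the two partners; up to 0.5 kcal/mol counts as about the same. For the saddle point of this step, the calculation finds a barrier of 20.6 kcal/mol in the gas phase. With the conductor-like model, acetonitrile lowers the barrier by 1.1 kcal/mol; toluene lowers it by 0.6 kcal/mol. With SMD, acetonitrile lowers the barrier by 1.3 kcal/mol; toluene lowers it by 0.6 kcal/mol. The conductor-like model and SMD lie within 0.5 kcal/mol of each other in the barrier, for each solvent. Charges are IAO charges. The labelled atoms are C6 and C7 of the ketene and C9 and O4 of the aldehyde: C6-C9 forms, C7-O4 forms, C6-C7 drops to a single bond and C9-O4 drops to a single bond. Signs aside, the labelled atoms bear about as much charge at the transition state as at the reactant end of the path. In every 100 steps computed alike whose labelled atoms bear about as much charge, signs aside, at the transition state, acetonitrile in the conductor-like model lowers the barrier in 48, raises it in 17 and leaves it about the same in 35: this step belongs to the 48 with the lower barrier; in SMD acetonitrile lowers this step's barrier.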